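Which bonds change in this step, and what sits at the reacting atoms?

Take the drawing first, with its groups on and next to the reacting atoms: `C/C(C1OCCO1)=[C:5]1\[CH2:4][C:1](=O)[O:8]1>>CC(C1OCCO1)=[C:5]=[CH2:4].O=[C:1]=[O:8]`.

The step drawn here, read from left to right, is a loss of carbon dioxide from a 4-alkylidene beta-lactone to an allene.

The reactant holds a four-membered ring of C1, C4, C5 and O8. C1 is the carbonyl carbon of the lactone: it carries an exocyclic oxygen and is bonded to the ring oxygen O8 and to C4. C4 is a methylene group between C1 and C5. C5 is bonded to O8 and has an exocyclic double bond to a carbon outside the ring. That outer carbon bears a methyl group and a dioxolane ring, attached through the dioxolane carbon between its two oxygens.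

Two bonds break: C4-C1 and O8-C5. C4-C5 rises to a double bond, and C4 becomes the methylene end of the allene. C5 is the allene's middle carbon, with double bonds to C4 and to the carbon bearing the methyl group and the dioxolane ring. C1-O8 rises to a double bond, and C1 with its two oxygens makes up the carbon dioxide.

A barrier is counted from the reactant at its lowest located minimum; the level is B3LYP-D3(BJ)/def2-SVP throughout, and the kind of energy is electronic; the structures are the gas-phase ones throughout, and a solvent model is laid on them in single-point calculations.

This step's barrier stands at 47.8 kcal/mol in the gas phase and at 46.4 kcal/mol in a conductor-like polarizable continuum model of toluene: a change of -1.4 kcal/mol.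

Taking the 60 counted steps of the class together, this change of medium moves the barrier by -1.1 kcal/mol in the median; -1.9 kcal/mol to -0.2 kcal/mol covers eight of ten steps; this step, itself counted, lies within that span.

Turning to a further step of this class, to get the barrier in the conductor-like model of toluene, take 1.1 kcal/mol off the one in the gas phase; the margin on that is 0.9 kcal/mol, the span's greatest distance from the median; that margin is on the change of medium alone; at 0.9 kcal/mol the margin is over half of the median's 1.1 kcal/mol: the rule says which way the barrier shifts rather than how far.

Taking this step as the case, 47.8 kcal/mol less 1.1 kcal/mol is 46.7 kcal/mol, beside 46.4 kcal/mol computed in the conductor-like model of toluene; the gap, 0.3 kcal/mol, lies inside the margin; with nothing taken off the gap would be 1.4 kcal/mol.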